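Reading the two as drawn, `[CH3:7][CH2:6][CH2:9][C:5](=O)[N+](=O)[O-]` and `[CH3:7][CH2:6][CH2:9][C:5](=O)C(N)=O` carry the same propyl chain on a carbonyl carbon, C5, and differ only in the other group on that carbon: a nitro group in one, a carbamoyl group in the other. The chain runs C9, C6, C7, with C7 as its end methyl. In the step, C7-C5 forms, C9-C5 breaks, C6-C7 breaks and C9-C6 gains double-bond character. Ethylene, `[CH2:9]=[CH2:6]`, leaves, and the methyl stays on C5, giving `[CH3:7][C:5](=O)[N+](=O)[O-]` or `[CH3:7][C:5](=O)C(N)=O`. The reacting atoms C5, C9, C6 and C7 form a ring of four atoms at the transition state. The changed group stands directly on C5, an atom that gains one bond and loses another.

The forecaster reasoned that a group making C5 more electron poor would help it accept C7 and would weaken the bond from C5 to C9. It judged the nitro group the stronger electron acceptor. It mistakenly expected the nitrogen lone pair of the carbamoyl group to feed into the carbonyl and partly neutralise C5; the group is joined to C5 through carbon, so that lone pair feeds the amide's own carbonyl, not the one at C5. The forecaster concluded that the nitro member should have the lower barrier. It also expected a real gap between the two barriers and no near tie.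

Barriers are counted from the minimum at the reactant end of the path; unless something else is named they are given in electronic energy, in the gas phase, at ωB97M-V/def2-TZVP//B3LYP-D3(BJ)/def2-SVP. The blind forecast that the nitro member would have the lower barrier does not hold: the barrier in electronic energy above the minimum at the reactant end of the path at ωB97M-V/def2-TZVP//B3LYP-D3(BJ)/def2-SVP in the gas phase for the carbamoyl member, 91.6 kcal/mol, is lower than that for the nitro member, 95.1 kcal/mol. As to the size of the difference, the blind forecast of 4.0 kcal/mol for the gap by which the nitro member would lie below the other, both barriers taken in electronic energy above the minimum at the reactant end of the path at ωB97M-V/def2-TZVP//B3LYP-D3(BJ)/def2-SVP in the gas phase, came out 7.5 kcal/mol too large. Set member against member, the barrier in electronic energy above the minimum at the reactant end of the path at ωB97M-V/def2-TZVP//B3LYP-D3(BJ)/def2-SVP in the gas phase of the carbamoyl member lies 3.5 kcal/mol below that of the nitro member.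

Now the transition states. By bond order is meant the Wiberg bond order in the IAO basis, at B3LYP-D3(BJ)/def2-SVP. The two bonds to ask about at C5 are C7-C5 and C9-C5. At the transition state of the nitro member, C9-C5 is less advanced than C7-C5, and at the transition state of the carbamoyl member, C9-C5 is less advanced than C7-C5. Then comes C6-C7, the other bond of the moving methyl. C6-C7 is further along than C9-C5 at the transition state of the nitro member, and at the transition state of the carbamoyl member, C9-C5 is less advanced than C6-C7. Read across the pair, the two members are about the same in the mean share of their change in bond order that the three forming and breaking bonds have made, the share of its change in bond order that C7-C5 has made, the share of its change in bond order that C9-C5 has made, the share of its change in bond order that C6-C7 has made and the synchronicity, all at the transition state. The transition state is central in both members.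

At the product end of the path, the reaction energy in electronic energy between the minima at the two ends of the path at ωB97M-V/def2-TZVP//B3LYP-D3(BJ)/def2-SVP in the gas phase for the nitro member, 22.6 kcal/mol, and that for the carbamoyl member, 23.2 kcal/mol, are about the same.

For a second look at the barriers, the nitro member has a 93.0 kcal/mol barrier in electronic energy above the minimum at the reactant end of the path at B3LYP-D3(BJ)/def2-SVP in the gas phase for the nitro member. The carbamoyl member has a 90.2 kcal/mol barrier in electronic energy above the minimum at the reactant end of the path at B3LYP-D3(BJ)/def2-SVP in the gas phase for the carbamoyl member.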